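A: In `CC(C)C[C:8]([CH2:6][O:3][CH:1]=[CH2:4])=[CH2:9]>>CC(C)C[C:8](=[CH2:6])[CH2:9][CH2:4][CH:1]=[O:3]` the bond to make is C4-C9 and the bond to break is O3-C6.

B: Where do those four atoms sit in the reactant, `C=COCC(=C)CC(C)C`?

A: O3 carries two carbon arms. On one side it is bonded to C1, and C1 is double-bonded to the methylene end C4. On the other side it is bonded to C6, a methylene group joined to C8, and C8 is double-bonded to the methylene end C9.

B: So the atoms run C4, C1, O3, C6, C8, C9 as a chain of six, with the two carbons of the new bond at its ends.

A: Yes. The reactant is an allyl vinyl ether, and the step is a Claisen rearrangement. One bond forms, one breaks, and four others change their order.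

B: Which way do they go on the oxygen side?

A: C1-O3 rises to a double bond and C4-C1 drops to a single bond. In `[CH2:6]=[C:8]([CH2:9][CH2:4][CH:1]=[O:3])CC(C)C` C1 is the carbon of the aldehyde group, and O3 is its oxygen.

B: And on the other side of the chain?

A: C6-C8 rises to a double bond and C8-C9 drops to a single bond. C6 is the methylene end in the product, and C9 is a chain methylene bonded to C4.

B: What of the isobutyl group on C8?

A: It stands on C8 on both sides of the arrow, and none of its bonds changes. In the product two methylene groups, C9 and C4, link C8 to the aldehyde carbon C1.

B: Does a ring appear anywhere on the way?

A: At the saddle point the calculation has C1, O3, C6, C8, C9 and C4 as a ring of six atoms, in a boat shape.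

B: How high is that saddle point?

A: No structure was relaxed in a solvent: each number there rests on single points at the gas-phase geometries and is set against the gas phase; energies are electronic, at B3LYP-D3(BJ)/def2-SVP, the barrier counted from the minimum at the reactant end of the path; 0.5 kcal/mol or less counts as about the same. The calculation gives this step a barrier of 30.9 kcal/mol in the gas phase.

B: The conductor-like model lowers the barrier by 1.4 kcal/mol in acetonitrile and lowers it by 0.7 kcal/mol in toluene.

A: SMD lowers the barrier by 1.3 kcal/mol in acetonitrile and lowers it by 0.8 kcal/mol in toluene.

B: For each solvent the two continuum models, the conductor-like one and SMD, give barriers within 0.5 kcal/mol of each other.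

A: Charges are IAO charges. The labelled atoms are C1, C4, O3, C6, C8 and C9, the six atoms of the chain as drawn, where C4-C9 forms, O3-C6 breaks, C1-O3 and C6-C8 rise to double bonds, and C4-C1 and C8-C9 drop to single bonds.

B: The labelled atoms bear about as much charge, whatever its sign, at the transition state as at the reactant end of the path.

A: In every 100 steps computed alike whose labelled atoms bear about as much charge, signs aside, at the transition state, acetonitrile in the conductor-like model lowers the barrier in 51, raises it in 16 and leaves it about the same in 33: this step belongs to the 51 with the lower barrier; in SMD acetonitrile lowers this step's barrier.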